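Which bonds change in the step `C[C:5]1=[CH:8][C@H:4](c2ncco2)[O:6]1>>C[C:5](/[CH:8]=[CH:4]/c1ncco1)=[O:6]`, and what does the calculation find for its barrier? The bond that has to break is O6-C4. C8-C4 rises to a double bond. O6-C5 rises to a double bond. C5-C8 drops to a single bond. The step drawn here, read from left to right, is a four-electron ring opening of a 2H-oxete. The reactant is a four-membered ring built from O6, C5, C8 and C4. C5 carries a methyl group, C8 carries one hydrogen, and C4 carries one hydrogen and an oxazole ring, attached through the carbon between that ring's nitrogen and oxygen. The product is an open chain, a methyl ketone with C5 as its carbonyl carbon and O6 as its carbonyl oxygen. C8 and C4 are its two alkene carbons, each with one hydrogen, and the oxazole ring on C4 stands trans to C5 across that alkene. C4, a stereocentre in the reactant, is an alkene carbon in the product. A barrier is counted from the reactant at its lowest located minimum; the geometries are those optimised in the gas phase, and a solvent model enters by single-point energies on them; barriers are told in electronic energy, at B3LYP-D3(BJ)/def2-SVP. This step has a barrier of 19.1 kcal/mol in the gas phase and one of 18.3 kcal/mol in a conductor-like polarizable continuum model of toluene; the shift with the change of medium is -0.8 kcal/mol. In the class as counted, 318 steps, the median of the shifts is -0.9 kcal/mol, and -1.3 kcal/mol to -0.4 kcal/mol is the span of eight in ten; this step is one of the counted; it lies within that span. Should a further step of the class come up, its barrier in the gas phase less 0.9 kcal/mol stands for the one in the conductor-like model of toluene; the margin that goes with the estimate is 0.5 kcal/mol, the farthest that the span runs from its median; no error of a continuum model is in that margin, only the spread of the shift; at 0.5 kcal/mol the margin is over half of the median's 0.9 kcal/mol: the rule says which way the barrier shifts rather than how far. For the step at hand, 19.1 kcal/mol less 0.9 kcal/mol gives 18.2 kcal/mol; in the conductor-like model of toluene the calculation finds 18.3 kcal/mol; the gap, 0.1 kcal/mol, lies inside the margin; the barrier in the gas phase, left as it is, lies 0.8 kcal/mol from the value computed in the conductor-like model of toluene.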